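`CC[C:4](C)=[N+:1]=[N-:3].COC(=O)CC[C:7]#[CH:9]`

Five atoms make up the ring in which the bonds change: C4, N1 and N3 from one molecule, C7 and C9 from the other. The reaction as drawn is `CC[C:4](C)=[N+:1]=[N-:3].COC(=O)CC[C:7]#[CH:9]>>CC[C@:4]1(C)[N:1]=[N:3][CH:9]=[C:7]1CCC(=O)OC`. The step drawn here, read from left to right, is a 1,3-dipolar cycloaddition of a diazo compound to an alkyne.

The first molecule, `CC[C:4](C)=[N+:1]=[N-:3]`, has a reacting unit of three atoms in sequence: C4 is doubly bonded to N1, which carries the formal positive charge, and N1 is doubly bonded to N3, which carries the formal negative charge. C4 also holds one methyl group and one ethyl group. The second molecule, `COC(=O)CC[C:7]#[CH:9]`, ends in the triple bond between C7 and C9. C9 carries a hydrogen, and C7 carries a chain of two methylene groups that leads to the methyl ester group.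

Two bonds form, C4-C7 and N3-C9. The other bonds of the ring are redrawn: C4-N1 drops to a single bond, and C7-C9 goes from a triple to a double bond. N1 and N3 are drawn with a double bond on both sides of the arrow, and their formal charges are gone in the product, `CC[C@:4]1(C)[N:1]=[N:3][CH:9]=[C:7]1CCC(=O)OC`. This drawn product holds a ring of five atoms. In it, C4 is bonded to the methyl group, the ethyl group, N1 and C7, while C7 keeps the side chain with the ester group.

Two conventions apply to what comes next. Unless something else is named, an energy here is an electronic energy at B3LYP-D3(BJ)/def2-SVP in the gas phase and a barrier is counted from the complex of the two partners. Throughout, by bond order is meant the Wiberg bond order in the IAO basis.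

Where on the path does the transition state lie? The transition state lies at 32% of the stretch of the path in which the bonds change. The bonds to look at there are C4-C7 and N3-C9, and the point at 32% of the stretch of the path in which the bonds change has an electronic energy at B3LYP-D3(BJ)/def2-SVP in the gas phase of 16.0 kcal/mol above the complex of the two partners, with 2.30 Å for C4-C7 (bond order 0.27), 2.30 Å for N3-C9 (0.26).

How high is the barrier? The calculation gives a barrier of 16.0 kcal/mol above the complex of the two partners, in electronic energy at B3LYP-D3(BJ)/def2-SVP in the gas phase. Beside it stands a barrier of 17.2 kcal/mol above the complex of the two partners, in electronic energy at ωB97M-V/def2-TZVP//B3LYP-D3(BJ)/def2-SVP in the gas phase.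

How far have the bond changes come at the transition state? Judged by how far the bond changes have come at the transition state, 25% on average (under 40% early, over 60% late), the transition state is early; the per cent of the stretch says where it lies on the way, which is another measure. The path has a single stage.

Then the bonds to look at are C4-C7 and N3-C9, and the point at 98% of the stretch of the path in which the bonds change has an electronic energy at B3LYP-D3(BJ)/def2-SVP in the gas phase of 40.9 kcal/mol below the complex of the two partners, with 1.58 Å for C4-C7 (bond order 0.95), 1.55 Å for N3-C9 (1.01). From the point at 98% of that stretch the energy has 10.6 kcal/mol yet to fall to the minimum at the product end of the path. The calculation puts the step at a reaction energy of -51.5 kcal/mol between the minima at the two ends of the path, in electronic energy at B3LYP-D3(BJ)/def2-SVP in the gas phase.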